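In `[CH:1]#[N+:2][NH-:6]` the terminal carbon C1 carries one hydrogen and is triply bonded to N2, which bears a formal positive charge. N6, next to N2, carries one hydrogen and a formal negative charge. In `Brc1ccc(C[C:8]#[CH:7])cc1` the triple bond joins C7, which carries one hydrogen, to C8, which carries a methylene group. That methylene group links the triple bond to a benzene ring with a bromine atom at the opposite ring position.

Which atoms meet? The step as drawn is `[CH:1]#[N+:2][NH-:6].Brc1ccc(C[C:8]#[CH:7])cc1>>Brc1ccc(C[c:8]2[cH:1][n:2][nH:6][cH:7]2)cc1`. The step drawn here, read from left to right, is a 1,3-dipolar cycloaddition of a nitrile imine to an alkyne. Two bonds form: C1-C8 and N6-C7. In the product the methylene group stands on C8, which is bonded to both C1 and C7, and the hydrogens on C1, N6 and C7 all remain in place. At the saddle point the reacting atoms form a ring of five atoms.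

That saddle point and the minima on both sides were optimised at B3LYP-D3(BJ)/def2-SVP, and every other level here is a single point on those geometries. How high is the barrier at each level, and what is the reaction energy? Energies are given in electronic energy at B3LYP-D3(BJ)/def2-SVP in the gas phase and a barrier is counted from the separated molecules, unless something else is named. Beginning with the geometry's own level, the calculation gives a barrier of 5.8 kcal/mol in electronic energy above the separated molecules at B3LYP-D3(BJ)/def2-SVP in the gas phase. The step as a whole comes out with a -109.5 kcal/mol reaction energy in electronic energy between the separate, relaxed molecules of the two sides at B3LYP-D3(BJ)/def2-SVP in the gas phase.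

What remains when the dispersion term is taken away and the basis set stays? On those geometries the calculation arrives at a barrier of 11.9 kcal/mol in electronic energy above the separated molecules at B3LYP/def2-SVP//B3LYP-D3(BJ)/def2-SVP in the gas phase. For the step as a whole there is a -104.0 kcal/mol reaction energy in electronic energy between the separate, relaxed molecules of the two sides at B3LYP/def2-SVP//B3LYP-D3(BJ)/def2-SVP in the gas phase. The dispersion term can also be stated on its own: at B3LYP-D3(BJ)/def2-SVP, in electronic energy, the D3(BJ) dispersion term lowers the barrier, counted from the separated molecules, by 6.1 kcal/mol.

What comes out when the functional and the basis set are both exchanged? On the same geometries the calculation yields a barrier of 6.8 kcal/mol in electronic energy above the separated molecules at PBE0-D3(BJ)/def2-TZVP//B3LYP-D3(BJ)/def2-SVP in the gas phase. The step as a whole comes out with a -113.8 kcal/mol reaction energy in electronic energy between the separate, relaxed molecules of the two sides at PBE0-D3(BJ)/def2-TZVP//B3LYP-D3(BJ)/def2-SVP in the gas phase. Outside that comparison, ωB97M-V/def2-TZVP, which benchmarks usually find more accurate, gives this step a reaction energy of -110.5 kcal/mol on the same geometries.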